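`[Cl:1][C:6][Cl:8].C[C:7](C)=[CH:2]C(=O)C(F)(F)F`

Three atoms carry this step. C6 is a carbon that holds the two chlorines Cl1 and Cl8 and nothing else. The other two are the alkene carbons of the enone: C7 bears two methyl groups, and C2 bears one hydrogen and the carbonyl carbon of a trifluoroacetyl group. That carbonyl carbon in turn carries the trifluoromethyl group, so the carbonyl group is attached at C2 and the two methyl groups at C7, at opposite ends of the double bond. As drawn, the reaction is `[Cl:1][C:6][Cl:8].C[C:7](C)=[CH:2]C(=O)C(F)(F)F>>C[C:7]1(C)[C@@:6]([Cl:1])([Cl:8])[C@H:2]1C(=O)C(F)(F)F`. On the left, C6 has two bonds, and neither partner bears a formal charge. The enone has one carbon-carbon double bond, C7-C2, beside its carbon-oxygen double bond. On the right, C6 is bonded to four atoms: Cl1, Cl8, C7 and C2. So C6-C7 forms, C6-C2 forms, and C7-C2 drops to a single bond. Both new bonds end at C6, and both alkene carbons are reached by the same carbon. No atom leaves: every atom of the two partners reappears in the product, so the step is an addition of one partner across a double bond of the other. The product holds a three-membered carbon ring, a cyclopropane. Each ring carbon keeps its drawn substituents: the chlorines stay on C6, the methyl groups on C7, and the hydrogen and the trifluoroacetyl group on C2. The carbonyl group and the trifluoromethyl group stand unchanged on both sides of the arrow. What remains open in the drawings is the height of the barrier to this addition.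

Each number in a solvent rests on single points at the gas-phase geometries, in electronic energy at B3LYP-D3(BJ)/def2-SVP, and is set against the gas phase; the barrier is counted from the complex of the two partners; up to 0.5 kcal/mol counts as about the same. The calculation gives a barrier of 1.1 kcal/mol in the gas phase. In acetonitrile the barrier moves up 0.1 (conductor-like model) and down 0.1 (SMD), in toluene up 0.1 and down 0.1, in kcal/mol: all four lie within 0.5 and count as about the same as in the gas phase. The charges are IAO charges. The labelled atoms are the carbon C6 with its chlorines Cl1 and Cl8 and the alkene carbons C7 and C2; at them C6-C7 and C6-C2 form and C7-C2 drops to a single bond, while Cl1-C6 and C6-Cl8 are drawn single on both sides. The labelled atoms bear about as much charge, whatever its sign, at the transition state as at the reactant end of the path: within 0.10 e. Of every 100 of the 8,461 steps computed alike whose labelled atoms bear about as much charge, signs aside, at the transition state, within 0.10 e, acetonitrile in the conductor-like model lowers the barrier in 54, leaves it about the same in 33 and raises it in 13: this step is one of the 33 with about the same barrier; in SMD acetonitrile leaves this step's barrier about the same.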